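`C[C:7]1(C)[O:8][CH:9]=[C:3]1C(=O)C(F)(F)F>>C[C:7](C)=[C:3](C(=O)C(F)(F)F)[CH:9]=[O:8]`

`C[C:7]1(C)[O:8][CH:9]=[C:3]1C=O>>C[C:7](C)=[C:3](C=O)[CH:9]=[O:8]`

The pair shown is made of two reactions of a single class: from left to right as drawn, a four-electron ring opening of a 2H-oxete each time.

Both reactions have the same four-membered ring on the left-hand side, built from one oxygen atom and three carbon atoms, and no ring on the right-hand side. The ring atoms in sequence are C7, which carries two methyl groups, then O8, C9 and C3, with C3 bonded to C7 and a double bond between C9 and C3. The bond changes are the same in both members. O8-C7 breaks, and this is the ring bond that is lost. C9-C3 drops to a single bond. O8-C9 rises to a double bond, and C3-C7 rises to a double bond. On the right-hand side, C9 and O8 are a new formyl group on C3, and C3 is doubly bonded to C7. The one group that is changed stands on C3: a trifluoroacetyl group in the trifluoroacetyl member, a formyl group in the formyl member. On each side of both reactions it sits directly on C3, an atom whose bonds change, with C7 and C9 as the neighbouring atoms. The right-hand side of the formyl member therefore has two formyl groups on C3, and that of the trifluoroacetyl member has one formyl group and one trifluoroacetyl group there.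

Only the level changes; the reaction energies stay electronic and in the gas phase; either member's reaction energy is a difference between the reactant and the product, each at its lowest located minimum: right-hand side less left-hand side; at neither level is a structure relaxed again: reactants and products stand as optimised at B3LYP-D3(BJ)/def2-SVP; reaction energies are ranked with their signs, the more negative being the lower, and not ranked at 1.0 kcal/mol or less apart.

At B3LYP-D3(BJ)/def2-SVP the trifluoroacetyl member shows a reaction energy of -13.3 kcal/mol, the formyl member one of -18.8 kcal/mol: the formyl member is lower in reaction energy by 5.5 kcal/mol.

The trifluoroacetyl member's reaction energy at B3LYP-D3(BJ)/def2-TZVP amounts to -13.0 kcal/mol, the formyl member's to -18.1 kcal/mol: a difference of 5.1 kcal/mol, and the formyl member lies lower.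

On paper, the formyl member's reaction forwards and the trifluoroacetyl member's backwards add up to an exchange, whose energy is the formyl member's reaction energy less the trifluoroacetyl member's.

From B3LYP-D3(BJ)/def2-SVP to B3LYP-D3(BJ)/def2-TZVP, +0.3 kcal/mol is the shift of the trifluoroacetyl member's reaction energy and +0.7 kcal/mol that of the formyl member's: the difference goes from -5.5 kcal/mol to -5.1 kcal/mol, a change of 0.4 kcal/mol.

The count for this class covers 368 pairs built from 264 reactions: this change of level shifts a reaction energy by 0.9 kcal/mol and the difference within a pair by 0.6 kcal/mol, median sizes; in eight pairs out of ten the difference changes by at most 1.2 kcal/mol; ranking is possible at B3LYP-D3(BJ)/def2-SVP for 303 pairs: at B3LYP-D3(BJ)/def2-TZVP the ranking comes out the same in 286, opposite in none, too close to call in 17; that count includes this pair.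

Looking ahead to the next pair of this class, take the difference as it stands at B3LYP-D3(BJ)/def2-SVP and use that value at B3LYP-D3(BJ)/def2-TZVP: eight pairs out of ten stay within 1.2 kcal/mol; of the 303 ranked pairs the ranking survives in 286; one reaction energy alone shifts by 0.9 kcal/mol in the median, more than the 0.6 kcal/mol of a difference but short of double; the counts compare one setting with the other and give no verdict on either level.

Carried over unchanged, this pair's difference would be off by 0.4 kcal/mol, within the 1.2 kcal/mol allowed; the ranking is the same both times: the formyl member lies lower at B3LYP-D3(BJ)/def2-SVP and at B3LYP-D3(BJ)/def2-TZVP.

How often such an estimate holds was counted on some computed cases of the class; for further cases it may hold less often.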